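Question: follow the breakdown of `CCC(=O)C(O)(O)OC` into `[H]/[O+]=[C-]\O` and `CCC(=O)OC` along its computed path, and state where the transition state lies, in which order the bonds change and how high the barrier is.

Start at the reactant end, with every bond still as drawn in `CC[C:4](=O)[C:7]([OH:5])([OH:8])[O:1]C`. The carbon C7 carries four substituents: the two hydroxyl oxygens O5 and O8, the methoxy oxygen O1 and the ketone carbon C4. C4 in turn holds the ethyl group and its own carbonyl oxygen. The full change is `CC[C:4](=O)[C:7]([OH:5])([OH:8])[O:1]C>>[H]/[O+:5]=[C-:7]\[OH:8].CC[C:4](=O)[O:1]C`. Reading the two sides against each other, the methoxy group moves from C7 to the neighbouring carbon. C4-O1 forms. C7-O1 breaks, and C7-C4 breaks as well. C7 then leaves with nothing but its two hydroxyl groups, and C4 ends as the carbonyl carbon of a methyl ester. The three atoms C4, C7 and O1 make up a three-membered ring at the transition state, while O5 and O8 stay outside that ring.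

Three questions remain open. Do the three bonds change at once or one by one? Where on the path is the top? How high is it?

Two conventions are needed. For the energies, what follows is electronic energy at B3LYP-D3(BJ)/def2-SVP in the gas phase wherever nothing else is named, with each barrier counted from the minimum at the reactant end of the path. For the bonds, the bond orders are of Wiberg's kind, in the IAO basis and the charges are IAO charges.

Look at the triangle C4, C7, O1 where the stretch of bond change opens, and ask how close O1 already stands to C4. In the calculation, at 2% of the stretch of the path in which the bonds change the electronic energy at B3LYP-D3(BJ)/def2-SVP in the gas phase is 11.5 kcal/mol above the minimum at the reactant end of the path, with C4-O1 at 2.09 Å (bond order 0.11), C7-C4 at 1.51 Å (0.90), C7-O1 at 1.51 Å (0.80).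

Next comes the question of sequence among the three bonds. For the two bonds of the migrating oxygen, along the path C7-O1 changes before C4-O1. For the new ester bond and the carbon-carbon bond, along the path C7-C4 lags behind C4-O1. Each bond has a midpoint of its own: C7-O1 reaches half of its change at 27% of the stretch of the path in which the bonds change, C4-O1 reaches half of its change at 46% of that stretch, and C7-C4 reaches half of its change at 69% of that stretch.

Where is the top? On this scale the transition state lies at 62% of that stretch, and judged by how far the bond changes have come, the transition state is late. At that place the optimised structure shows that at the transition state, C4-O1 is further along than C7-C4.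

How high is it? The path's own level yields a barrier in electronic energy above the minimum at the reactant end of the path at B3LYP-D3(BJ)/def2-SVP in the gas phase that comes to 43.9 kcal/mol. A single-point energy on the same geometries returns a barrier in electronic energy above the minimum at the reactant end of the path at ωB97M-V/def2-TZVP//B3LYP-D3(BJ)/def2-SVP in the gas phase that comes to 44.9 kcal/mol.

What remains to look at beyond the top is the carbon-carbon link that still ties the dihydroxy carbon to the ester: at 74% of the stretch of the path in which the bonds change the electronic energy at B3LYP-D3(BJ)/def2-SVP in the gas phase is 41.6 kcal/mol above the minimum at the reactant end of the path, with C4-O1 at 1.43 Å (bond order 0.87), C7-C4 at 1.99 Å (0.36), C7-O1 at 2.37 Å (0.11).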